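Let us put the two starting molecules on the board: `O=[C:3]=[C:5](F)F` and `CC(C)([N+](=O)[O-])[C:9]#[CH:2]`. In the first, C3 is the carbonyl carbon, with a double bond to oxygen and a double bond to C5, and C5 carries the two fluorines. In the second we have a triple bond at the end of the chain: C2 carries a hydrogen, and C9 carries the carbon with the nitro group and the two methyl groups.

Both paths begin from this same pair, and what differs between them is which end meets which. One pairing is the substituted carbon to carbonyl carbon path: `O=[C:3]=[C:5](F)F.CC(C)([N+](=O)[O-])[C:9]#[CH:2]>>CC(C)([N+](=O)[O-])[C:9]1=[CH:2][C:5](F)(F)[C:3]1=O`. There C3-C9 forms, and C5-C2 forms. The other pairing is the unsubstituted carbon to carbonyl carbon path: `O=[C:3]=[C:5](F)F.CC(C)([N+](=O)[O-])[C:9]#[CH:2]>>CC(C)([N+](=O)[O-])[C:9]1=[CH:2][C:3](=O)[C:5]1(F)F`. There C3-C2 forms, and C5-C9 forms. On each path C5-C3 drops to a single bond, and C9-C2 drops from a triple to a double bond.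

Each product is drawn with a four-membered ring that holds one carbonyl group and one carbon bearing two fluorines. The two rings differ in the neighbour of the ring carbon that holds the side chain: the carbonyl carbon in one, the carbon with the fluorines in the other.

For our bookkeeping, bond orders are Wiberg bond orders in the IAO basis, at B3LYP-D3(BJ)/def2-SVP. Three questions now stand open. How long are the forming bonds at each transition state? How far has each pair come, and which partner in it has come further? And how high is each barrier?

We walk along the substituted carbon to carbonyl carbon path until we reach its saddle point. The optimised structure has lengths of 2.73 Å for C5-C2 and 1.98 Å for C3-C9 at the transition state of the substituted carbon to carbonyl carbon path. On the same path we also read a synchronicity of 0.45 at the transition state of the substituted carbon to carbonyl carbon path.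

Now we make the same walk along the other path. Its saddle point comes out with lengths of 2.81 Å for C5-C9 and 1.96 Å for C3-C2 at the transition state of the unsubstituted carbon to carbonyl carbon path. Beside these lengths we write a synchronicity of 0.40 at the transition state of the unsubstituted carbon to carbonyl carbon path.

Next we ask how high the two saddle points stand. Here the level is ωB97M-V/def2-TZVP//B3LYP-D3(BJ)/def2-SVP in the gas phase, energies are told in electronic energy and a barrier is measured from the separated molecules, save where something else is named. With both paths side by side on the board, the barrier in electronic energy above the separated molecules at ωB97M-V/def2-TZVP//B3LYP-D3(BJ)/def2-SVP in the gas phase on the unsubstituted carbon to carbonyl carbon path, 7.5 kcal/mol, and that on the substituted carbon to carbonyl carbon path, 8.2 kcal/mol, are about the same. Written as a gap, the barrier in electronic energy above the separated molecules at ωB97M-V/def2-TZVP//B3LYP-D3(BJ)/def2-SVP in the gas phase of the substituted carbon to carbonyl carbon path and that of the unsubstituted carbon to carbonyl carbon path lie 0.7 kcal/mol apart, which counts as about the same. On a choice between the two, the unsubstituted carbon to carbonyl carbon path and the substituted carbon to carbonyl carbon path lie too close to name a winner.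

Let us turn to the saddle points themselves, one question at a time. Where along the path do they stand? In the calculation, the transition state is early in both paths.

How far have the forming bonds come on average? The mean share of their change in bond order that the two forming bonds have made at the transition state of the unsubstituted carbon to carbonyl carbon path, 21%, and that at the transition state of the substituted carbon to carbonyl carbon path, 21%, are about the same.

Which partner has come further within each pair? Starting from the path that joins the substituted carbon to the carbonyl carbon, at the transition state of the substituted carbon to carbonyl carbon path, C5-C2 is less advanced than C3-C9. Then for the other pairing, at the transition state of the unsubstituted carbon to carbonyl carbon path, C5-C9 is less advanced than C3-C2.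

Where do the two four-membered rings end up, measured against the starting pair? The reaction energy in electronic energy between the separate, relaxed molecules of the two sides at ωB97M-V/def2-TZVP//B3LYP-D3(BJ)/def2-SVP in the gas phase on the unsubstituted carbon to carbonyl carbon path, -75.0 kcal/mol, and that on the substituted carbon to carbonyl carbon path, -75.5 kcal/mol, are about the same.

We finish the board with a second pair of barriers: the barrier in electronic energy above the separated molecules at B3LYP-D3(BJ)/def2-SVP in the gas phase on the unsubstituted carbon to carbonyl carbon path, 2.4 kcal/mol, is lower than that on the substituted carbon to carbonyl carbon path, 3.5 kcal/mol.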